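I start with what is drawn. The diene is `C/[CH:6]=[CH:4]/[CH:8]=[CH:9]/C=O`. C6 carries a methyl group, and C9 carries an aldehyde group. Its partner is `FC(F)(F)[CH:1]=[O:7]`. C1 carries the trifluoromethyl group and is doubly bonded to O7. Two new bonds are needed. C9-C1 forms. C6-O7 forms. That closes the ring of `C[C@@H:6]1[CH:4]=[CH:8][C@H:9](C=O)[C@@H:1](C(F)(F)F)[O:7]1`, with the double bond now drawn between C8 and C4, while C6-C4, C8-C9 and C1-O7 drop from double to single bonds. At the saddle point the reacting atoms make a ring of six, the approach is exo, and the aldehyde group on C9 is s-cis to the C8-C9 double bond.

Now the blind view. The forecaster reasoned that the trifluoromethyl group makes the carbonyl partner electron poor and a willing dienophile. It reasoned that the aldehyde group on the diene drains density too, so that the orbital match would be awkward. The methyl group was expected to help only slightly. The forecaster thought that the exo placement and the s-cis arrangement would add some cost. For the reaction energy, the forecaster argued that a strong carbonyl pi bond is given up and that the dienal's conjugation would be lost. It expected a release of energy, though a restrained one.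

I need a convention for the energies: unless something else is named, an energy here is an electronic energy at ωB97M-V/def2-TZVP on geometries from B3LYP-D3(BJ)/def2-SVP in the gas phase, and a barrier is counted from the separated molecules. With that fixed, the saddle point stands as a 17.1 kcal/mol barrier in electronic energy above the separated molecules at ωB97M-V/def2-TZVP//B3LYP-D3(BJ)/def2-SVP in the gas phase. On the height, the blind forecast of 22.0 kcal/mol for the barrier in electronic energy above the separated molecules at ωB97M-V/def2-TZVP//B3LYP-D3(BJ)/def2-SVP in the gas phase was 4.9 kcal/mol too high. The blind forecast of -17.0 kcal/mol for the reaction energy in electronic energy between the separate, relaxed molecules of the two sides at ωB97M-V/def2-TZVP//B3LYP-D3(BJ)/def2-SVP in the gas phase was 12.4 kcal/mol too high.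

Next I change the kind of energy, step by step. With vibrations at rest included, I get a 19.2 kcal/mol barrier in electronic energy with zero-point energy above the separated molecules at ωB97M-V/def2-TZVP//B3LYP-D3(BJ)/def2-SVP in the gas phase. Then comes an 18.2 kcal/mol barrier in enthalpy above the separated molecules at ωB97M-V/def2-TZVP//B3LYP-D3(BJ)/def2-SVP in the gas phase. The free energy follows as a 33.1 kcal/mol barrier in free energy (harmonic, 1 atm) above the separated molecules at ωB97M-V/def2-TZVP//B3LYP-D3(BJ)/def2-SVP in the gas phase. Treating the low modes differently, I find a 33.5 kcal/mol barrier in free energy (low modes after Grimme, 1 atm) above the separated molecules at ωB97M-V/def2-TZVP//B3LYP-D3(BJ)/def2-SVP in the gas phase. The standard state for dissolved species is a fixed concentration of one mole per litre in place of a fixed gas pressure. On that state I read a 31.6 kcal/mol barrier in free energy (low modes after Grimme, 1 M) above the separated molecules at ωB97M-V/def2-TZVP//B3LYP-D3(BJ)/def2-SVP in the gas phase.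

Now the level of theory: keeping the structures of the saddle point and of the minima on both sides as B3LYP-D3(BJ)/def2-SVP gave them, the barrier in electronic energy above the separated molecules in the gas phase is 10.9 kcal/mol at B3LYP-D3(BJ)/def2-SVP, 10.6 kcal/mol at B3LYP-D3(BJ)/6-31G(d), 9.4 kcal/mol at PBE0-D3(BJ)/def2-SVP, 14.4 kcal/mol at PBE0-D3(BJ)/def2-TZVP and 17.1 kcal/mol at ωB97M-V/def2-TZVP. Against the geometry's own level, going from B3LYP-D3(BJ)/def2-SVP to PBE0-D3(BJ)/def2-TZVP//B3LYP-D3(BJ)/def2-SVP, in electronic energy in the gas phase, raises the barrier, counted from the separated molecules, by 3.5 kcal/mol.

Solvent comes at the end. For toluene, going from the gas phase to the SMD (solvation model based on density) continuum model of toluene at B3LYP-D3(BJ)/def2-SVP, in electronic energy, raises the barrier, counted from the separated molecules, by 1.4 kcal/mol. For acetonitrile, going from the gas phase to the SMD (solvation model based on density) continuum model of acetonitrile at B3LYP-D3(BJ)/def2-SVP, in electronic energy, raises the barrier, counted from the separated molecules, by 1.9 kcal/mol.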